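Start with the chain of three nitrogens in `CC(=O)[N-:7]/[N+:6](C)=[N:8]/C`. N7 at one end carries the acetyl group and a formal negative charge. N6 in the middle carries a methyl group and a formal positive charge. N8 at the other end carries a methyl group as well, and a double bond joins it to N6. The second partner is the alkene `CO[C:2](C)=[CH2:5]`. Its C2 holds a methoxy group and a methyl group, while C5 is a plain methylene end with two hydrogens on it.

Written out with the same labels, the step is `CC(=O)[N-:7]/[N+:6](C)=[N:8]/C.CO[C:2](C)=[CH2:5]>>CO[C@:2]1(C)[N:8](C)[N:6](C)[N:7](C(C)=O)[CH2:5]1`. Each end of the chain picks up one end of the alkene: N8 bonds to C2, the carbon with the methoxy group, and N7 bonds to C5, the methylene end. The double bond of the chain and the double bond of the alkene are both gone on the product side.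

The product `CO[C@@:2]1(C)[CH2:5][N:7](C(C)=O)[N:6](C)[N:8]1C` is a saturated ring of five atoms, three nitrogens in a row and two carbons, and it has no formal charge on any atom. Going round it from C2, the atoms are N8, N6, N7 and C5. Each nitrogen keeps the group it came with: methyl on N8, methyl on N6, acetyl on N7. C2 ends up with four different neighbours, namely the methoxy oxygen, its methyl group, N8 and C5, so it is a stereocentre as drawn. C5 is now a ring methylene between N7 and C2. The acetyl group and the methoxy group come through the step as substituents, with none of their own bonds changing. The transition state of the step has the endo shape. So how high is the barrier on the way to this ring?

Energies are electronic, at B3LYP-D3(BJ)/def2-SVP; the barrier is counted from the complex of the two partners; each number in a solvent rests on single points at the gas-phase geometries and is set against the gas phase; 0.5 kcal/mol or less counts as about the same. For this ring closure the calculation gives a barrier of 19.5 kcal/mol in the gas phase. Acetonitrile raises the barrier by 1.5 kcal/mol in the conductor-like model and raises it by 1.5 kcal/mol in SMD. Toluene raises the barrier by 0.9 kcal/mol in the conductor-like model and raises it by 0.5 kcal/mol in SMD: the second counts as about the same as in the gas phase. Acetonitrile leaves the barrier 0.6 kcal/mol above where toluene leaves it, both in the conductor-like model. By charge is meant the IAO charge. The labelled atoms are N6, N7 and N8 of the nitrogen chain and C2 and C5 of the alkene: at them N8-C2 and N7-C5 form, while N8-N6 and C2-C5 each drop to a single bond. The labelled atoms bear 0.37 e less charge, whatever its sign, at the transition state than at the reactant end of the path. Of every 100 steps computed alike whose labelled atoms bear over 0.10 e less charge, signs aside, at the transition state, acetonitrile in the conductor-like model lowers the barrier in 31, leaves it about the same in 35 and raises it in 34: this step is one of the 34 with the higher barrier; in SMD acetonitrile raises this step's barrier. Endo and exo go by the alkene's methyl group here, and not by its ether group.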